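Start with what you can read off the drawing: which groups sit on the reacting atoms, and which sit next to them? Here is the reaction: `CC[C:5]1(CC)[CH:10]=[CH:8][CH:3]=[CH:9][CH2:6][S:2]1(=O)=O>>CC[C:5](CC)=[CH:10]/[CH:8]=[CH:3]\[CH:9]=[CH2:6].O=[S:2]=O`. As drawn, from left to right, this step is a cheletropic loss of sulfur dioxide from a 2,7-dihydrothiepine 1,1-dioxide to a hexa-1,3,5-triene whose middle double bond is cis along the chain.

What sits on the two carbons bonded to sulfur? C5 carries two ethyl groups and is joined to C10, one carbon of the double bond C10-C8. C6 is a methylene carbon joined to C9, one carbon of the double bond C3-C9. S2 carries two oxygens, each drawn with a double bond, and it closes a seven-membered ring. Which bonds break? C5-S2 and C6-S2 break, and S2 leaves with both its oxygens as sulfur dioxide. What becomes of the six carbons? They form an open chain that runs from C5 to C6. C5-C10 rises to a double bond, C8-C3 rises to a double bond, and C9-C6 rises to a double bond. C10-C8 and C3-C9 each drop to a single bond.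

Nothing was optimised in a solvent model: the gas-phase geometries are kept, and the energy in such a model is computed on them as they are; barriers are heights above the reactant at its lowest located minimum; every barrier here is an electronic energy at B3LYP-D3(BJ)/def2-SVP. This step's barrier is 18.8 kcal/mol in the gas phase and 19.3 kcal/mol in a conductor-like polarizable continuum model of toluene: a change of +0.5 kcal/mol. Taking the 137 counted steps of the class together, the shifts centre on a median of +0.6 kcal/mol, with eight of ten inside +0.1 kcal/mol to +0.8 kcal/mol; this step is one of the counted; it lies within that span. Where a further step of this class comes in, add 0.6 kcal/mol to its barrier in the gas phase to estimate the one in the conductor-like model of toluene; that estimate has a margin of 0.5 kcal/mol (so far does the span reach from its median); such a margin leaves the continuum model's own error aside; with 0.5 kcal/mol of margin on 0.6 kcal/mol, eight cases of ten share the sign of the shift, while its size runs from +0.1 kcal/mol to +0.8 kcal/mol. On the present step 18.8 kcal/mol plus 0.6 kcal/mol comes out at 19.4 kcal/mol; the barrier computed in the conductor-like model of toluene is 19.3 kcal/mol; the gap, 0.1 kcal/mol, lies inside the margin; with nothing added the gap would be 0.5 kcal/mol. On the same geometries the more reliable ωB97M-V/def2-TZVP gives this step a gas-phase barrier of 34.6 kcal/mol.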